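How far does the computed barrier of the step `[CH:8]#[N+:5][NH-:1].COC[C:6]1=[CH:4]CCCC1>>COC[C@:6]12CCCC[C@H:4]1[NH:1][N:5]=[CH:8]2` differ from one level of theory to the next?

Two bonds have to be made: C8-C6 and N1-C4. No bond is broken outright. C6-C4 drops to a single bond, and C8-N5, drawn triple on the left, stands double on the right. In `[CH:8]#[N+:5][NH-:1]`, C8 is the carbon end and carries one hydrogen, N1 is the nitrogen end with one hydrogen and the formal negative charge, and N5, with the formal positive charge, lies between them. In `COC[C:6]1=[CH:4]CCCC1`, C6 bears the methoxymethyl group and belongs to the six-membered ring, and C4 is its ring neighbour with one hydrogen.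

As drawn, from left to right, this step is a 1,3-dipolar cycloaddition of a nitrile imine to an alkene.

At the saddle point the reacting atoms form a ring of five atoms. That saddle point and the minima on both sides were optimised at B3LYP-D3(BJ)/def2-SVP, and every other level here is a single point on those structures. Two questions are open. How high does the saddle point stand above the separated molecules? And what does each single point give for the barrier and for the reaction energy?

What follows is electronic energy at B3LYP-D3(BJ)/def2-SVP in the gas phase, with each barrier counted from the separated molecules, wherever nothing else is named. For the optimised structures the calculation arrives at a barrier that comes to 7.1 kcal/mol above the separated molecules, in electronic energy at B3LYP-D3(BJ)/def2-SVP in the gas phase. The step as a whole carries a reaction energy of -61.8 kcal/mol between the separate, relaxed molecules of the two sides, in electronic energy at B3LYP-D3(BJ)/def2-SVP in the gas phase.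

The first single point to take is B3LYP-D3(BJ)/def2-TZVP, where only the basis set is new. It assigns the step a barrier that comes to 9.8 kcal/mol above the separated molecules, in electronic energy at B3LYP-D3(BJ)/def2-TZVP//B3LYP-D3(BJ)/def2-SVP in the gas phase. For the two sides it yields a reaction energy of -54.3 kcal/mol between the separate, relaxed molecules of the two sides, in electronic energy at B3LYP-D3(BJ)/def2-TZVP//B3LYP-D3(BJ)/def2-SVP in the gas phase. With B3LYP-D3(BJ)/def2-SVP as the reference, B3LYP-D3(BJ)/def2-TZVP//B3LYP-D3(BJ)/def2-SVP gives a barrier, counted from the separated molecules, that is 2.7 kcal/mol higher, in electronic energy in the gas phase.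

Next, with the same basis set, comes PBE0-D3(BJ)/def2-TZVP. Here the saddle point carries a barrier that comes to 9.1 kcal/mol above the separated molecules, in electronic energy at PBE0-D3(BJ)/def2-TZVP//B3LYP-D3(BJ)/def2-SVP in the gas phase. The overall step stands at a reaction energy of -64.6 kcal/mol between the separate, relaxed molecules of the two sides, in electronic energy at PBE0-D3(BJ)/def2-TZVP//B3LYP-D3(BJ)/def2-SVP in the gas phase. With B3LYP-D3(BJ)/def2-SVP as the reference, PBE0-D3(BJ)/def2-TZVP//B3LYP-D3(BJ)/def2-SVP gives a barrier, counted from the separated molecules, that is 2.0 kcal/mol higher, in electronic energy in the gas phase.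

What does M06-2X/def2-TZVP make of the same structures? The answer is a barrier that comes to 12.8 kcal/mol above the separated molecules, in electronic energy at M06-2X/def2-TZVP//B3LYP-D3(BJ)/def2-SVP in the gas phase. Beside it stands a reaction energy of -62.7 kcal/mol between the separate, relaxed molecules of the two sides, in electronic energy at M06-2X/def2-TZVP//B3LYP-D3(BJ)/def2-SVP in the gas phase. With B3LYP-D3(BJ)/def2-SVP as the reference, M06-2X/def2-TZVP//B3LYP-D3(BJ)/def2-SVP gives a barrier, counted from the separated molecules, that is 5.7 kcal/mol higher, in electronic energy in the gas phase.

The next single point yields a barrier that comes to 11.0 kcal/mol above the separated molecules, in electronic energy at ωB97M-V/def2-TZVP//B3LYP-D3(BJ)/def2-SVP in the gas phase. It also yields a reaction energy of -66.6 kcal/mol between the separate, relaxed molecules of the two sides, in electronic energy at ωB97M-V/def2-TZVP//B3LYP-D3(BJ)/def2-SVP in the gas phase. With B3LYP-D3(BJ)/def2-SVP as the reference, ωB97M-V/def2-TZVP//B3LYP-D3(BJ)/def2-SVP gives a barrier, counted from the separated molecules, that is 3.9 kcal/mol higher, in electronic energy in the gas phase.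

The remaining single point assigns the step a barrier that comes to 10.1 kcal/mol above the separated molecules, in electronic energy at ωB97X-D/def2-SVP//B3LYP-D3(BJ)/def2-SVP in the gas phase. The two sides receive a reaction energy of -70.6 kcal/mol between the separate, relaxed molecules of the two sides, in electronic energy at ωB97X-D/def2-SVP//B3LYP-D3(BJ)/def2-SVP in the gas phase. With B3LYP-D3(BJ)/def2-SVP as the reference, ωB97X-D/def2-SVP//B3LYP-D3(BJ)/def2-SVP gives a barrier, counted from the separated molecules, that is 3.0 kcal/mol higher, in electronic energy in the gas phase.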